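`C[C:3](=[CH2:5])[C:4](c1ccccc1)=[N+:8]=[N-:6]`

The bonds to make and rework here are C5-N6, C5-C3 and C3-C4, in `C[C:3](=[CH2:5])[C:4](c1ccccc1)=[N+:8]=[N-:6]>>C[C:3]1=[C:4](c2ccccc2)[N:8]=[N:6][CH2:5]1`. As drawn, from left to right, this step is a 1,5-electrocyclisation of a vinyldiazo compound to a 3H-pyrazole. In the reactant, C4 carries the phenyl group and the diazo unit, with N8 as the central nitrogen, formally positive, and N6 as the terminal nitrogen, formally negative. N6 is bonded to N8 alone. C3 is bonded to C4, carries a methyl group and is doubly bonded to C5, a methylene end with two hydrogens. The open chain C5, C3, C4, N8, N6 has C5 and N6 as its two ends. C5-N6 forms between those ends; it is the one new bond, and no bond breaks as drawn. C5-C3 drops to a single bond, and C3-C4 rises to a double bond. The link from the phenyl-bearing carbon to the central nitrogen is drawn single in the product. The product has a five-membered ring of C3, C4, N8, N6 and C5, and it is drawn with no formal charges. As its zero a barrier has the reactant at its lowest located minimum; the geometries are those optimised in the gas phase, and a solvent model enters by single-point energies on them; one level serves throughout, B3LYP-D3(BJ)/def2-SVP, and the energies are electronic. In a conductor-like polarizable continuum model of acetonitrile this step's barrier is 23.0 kcal/mol; in the SMD (solvation model based on density) continuum model of acetonitrile it is 22.5 kcal/mol; that makes a shift of -0.5 kcal/mol. Looking at all 97 counted steps of this class, the same change of model shifts the barrier by -0.6 kcal/mol in the median, and by -0.7 kcal/mol to -0.3 kcal/mol in eight of ten; this step belongs to those counted and lies within that span. Turning to a further step of this class, to get the barrier in the SMD model of acetonitrile, take 0.6 kcal/mol off the one in the conductor-like model of acetonitrile; the margin on that is 0.3 kcal/mol, the farthest that the span runs from its median; the margin tells how well the one model's barrier can stand in for the other's, nothing on either model's accuracy. On the present step 23.0 kcal/mol less 0.6 kcal/mol comes out at 22.4 kcal/mol; computed in the SMD model of acetonitrile, the barrier is 22.5 kcal/mol; the two lie 0.1 kcal/mol apart, inside the margin; the barrier in the conductor-like model of acetonitrile, left as it is, lies 0.5 kcal/mol from the value computed in the SMD model of acetonitrile.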